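`CC1(C)Cc2nc3c(cc2[C:5](=[O:3])C1)CCCc1ccccc1-3.[IrH+:7]<-1<-2<-3<-45(<-[NH:4](CC[O:1]5)C)<-[cH]5[cH]1[cH-]4[cH]3[cH]25`

On both sides of this step the organic frame holds: a pyridine ring is fused on one edge to a carbocycle with a dimethyl carbon, and on the other to a carbocycle joined to a benzene ring. Ir7 also keeps its ring ligand and the chelate in which an ethane bridge links O1 to N4, and N4 bears a methyl group. The step, from a ketone and an iridium hydride to an alcohol and an iridium amido complex, reads `CC1(C)Cc2nc3c(cc2[C:5](=[O:3])C1)CCCc1ccccc1-3.[IrH+:7]<-1<-2<-3<-45(<-[NH:4](CC[O:1]5)C)<-[cH]5[cH]1[cH-]4[cH]3[cH]25>>CC1(C)Cc2nc3c(cc2[C@@H:5]([OH:3])C1)CCCc1ccccc1-3.[Ir+:7]<-1<-2<-3<-45(<-[cH]6[cH-]4[cH]3[cH]1[cH]62)[O:1]CC[N:4]5C`. Arrows in the drawing mark atoms through which ligands lend electrons to the metal, and neighbouring carbons with arrows are held side-on as one unit. In the starting complex Ir7 carries cyclopentadienyl and an amino alkoxide, along with the hydride H7. The whole is neutral, as the charges drawn on the metal and on its ring cancel. By the drawing, C5-H7 and O3-H4 form while Ir7-H7 and N4-H4 break. The step is a transfer of two hydrogens, one from iridium and one from nitrogen, to a carbonyl group. The two drawn molecules form one complex at the start and at the end. The source of the energies and coordinates is OrbMol v2 (a neural network potential). The aromatic ring on C5 faces the ring ligand of Ir7, and the opposite arrangement was not computed.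

The forecaster saw the structures, the type of step, the method and a remark on the start, and no number. The forecaster judged the hydride on Ir7 well activated, with the ring ligand a strong donor and the alkoxide oxygen O1 pushing electron density onto the metal. It took H4 on N4 to be acidic enough to bond to the carbonyl oxygen O3, and it pictured the start as a hydrogen-bonded pair that had already paid most of the penalty of bringing the partners together. It judged the ketone, conjugated with an electron-poor pyridine ring, a good hydride acceptor at C5, although it reasoned that conjugation cost something as C5 pyramidalised. It expected a weak attraction between that aromatic ring and the ring ligand to lower the saddle slightly, and from these points it reasoned towards a low barrier. The transfer was thought concerted but asynchronous, with the hydride leading and the proton following, as N4-H4 stretched late and O3 gained charge; the saddle was accordingly placed with C5-H7 still long and Ir7-H7 stretched only modestly. It judged the reaction mildly uphill, setting the new carbon-hydrogen and oxygen-hydrogen bonds against the lost conjugation of the ketone and an electron-poor metal, which it expected donation from the amido N4 and from O1 to rescue in part, while the product alcohol stayed hydrogen-bonded to N4 or O1.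

OrbMol v2 imitates ωB97M-V/def2-TZVPD, and a small network taught at that level on similar steps corrected its electronic energies. The electronic energies include no zero-point energy, and a hydrogen moves in this step. Gas-phase electronic energy is meant, counted from the starting minimum. The step climbs to a saddle point 26.1 kcal/mol above the start. The start is one located arrangement of the partners, in one conformer, which need not be the lowest. The second minimum sits 10.3 kcal/mol above the first, which leaves 15.8 kcal/mol for the reverse step. The guess for the barrier, 9.0 kcal/mol, ended up 17.1 kcal/mol too low, and the forecast of 3.0 kcal/mol for the end minus the start lay 7.3 kcal/mol too low.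

At the transition state the hydride lies nearer to carbon than to the metal but still bridges both, and the proton is on the move. Ir7-H7 passes from 1.59 Å in the first minimum to 1.93 Å in the transition structure, and for Ir7-H7 in the transition structure the guess stood at 1.72 Å, 0.21 Å too short. At the transition state C5-H7 is 1.23 Å, in the second minimum 1.10 Å, and on C5-H7 at the transition state the forecaster offered 1.52 Å, which is 0.29 Å too long. N4-H4 passes from 1.02 Å in the first minimum to 1.19 Å at the saddle, and the angle N4-H4-O3 measures 170° in the transition state. O3-H4 is 0.98 Å in the second minimum, and the saddle-point length of O3-H4 is left out, as the method fixes it less well. On the acceptor, at the saddle point O3-C5 reads 1.33 Å; it is 1.22 Å in the first minimum and 1.41 Å in the second minimum. Around the metal, Ir7-N4 moves from 2.15 Å in the first minimum to 2.08 Å in the transition state and to 1.95 Å in the second minimum, and in the first minimum Ir7-O1 is 2.05 Å, at the saddle point 1.99 Å, in the second minimum 1.96 Å. The angle Ir7-H7-C5 is 145° at the saddle.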